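`CCC(=O)C(C)(C)[c:8]1[n:9][s:7][c:3](=O)[o:4]1>>CCC(=O)C(C)(C)[C:8]#[N+:9][S-:7].O=[C:3]=[O:4]`

`CC(C)(CC#N)[c:8]1[n:9][s:7][c:3](=O)[o:4]1>>CC(C)(CC#N)[C:8]#[N+:9][S-:7].O=[C:3]=[O:4]`

Each of the two reactions drawn here, read from left to right, is a loss of carbon dioxide from a 1,3,4-oxathiazol-2-one to a nitrile sulfide.

The propanoyl member and the cyanomethyl member differ in one group: a propanoyl group in the propanoyl member, a cyanomethyl group in the cyanomethyl member. The propanoyl group is a ketone carbonyl carbon bearing an ethyl group; the cyanomethyl group is a methylene carbon bearing a cyano group. Each reactant holds a five-membered ring. Its atoms run C8, N9, S7, C3, O4 and back to C8, and an exocyclic carbonyl oxygen sits on C3. Outside the ring, C8 carries a quaternary carbon, which also bears two methyl groups. The changed group is bonded to this quaternary carbon: it stands further off, one carbon away from C8, and is bonded to no ring atom. In both reactions two ring bonds break, C8-O4 and S7-C3, and the ring opens. C3-O4 rises to a double bond. C8 and N9 are joined by a triple bond in the product, where N9 carries a formal positive charge and S7 a formal negative charge. The products are a nitrile sulfide, which keeps the quaternary carbon and the changed group on C8, and carbon dioxide, made up of C3, O4 and the exocyclic oxygen.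

The geometries come from B3LYP-D3(BJ)/def2-SVP for both kinds of energy, the harmonic frequencies from the same level; at 1.0 kcal/mol or less a gap counts as too close to call; all barriers here come from one level, B3LYP-D3(BJ)/def2-SVP, in the gas phase; a barrier means, for both members, the height above the reactant at its lowest located minimum; for the free energies every molecule counts as an ideal gas at 1 atm and 298.15 K.

The propanoyl member comes to a barrier of 31.9 kcal/mol in electronic energy, the cyanomethyl member to one of 33.6 kcal/mol, a gap of 1.7 kcal/mol with the propanoyl member as the lower.

The propanoyl member's barrier stands at 29.2 kcal/mol and the cyanomethyl member's at 30.9 kcal/mol in free energy: the propanoyl member has the lower barrier, by 1.7 kcal/mol.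

Going from electronic energy to free energy, the barrier of the propanoyl member moves by -2.7 kcal/mol, that of the cyanomethyl member by -2.7 kcal/mol: taken as the cyanomethyl member's barrier less the propanoyl member's, the gap is +1.7 kcal/mol before the change and after, the same to the tenth.

For the 189 pairs counted in this class, which 157 reactions make up, a gap moves by 0.2 kcal/mol in the median where a barrier moves by 3.3 kcal/mol (sizes alone), and by 0.5 kcal/mol or less in eight pairs of ten; the order that is called in electronic energy, in 73 pairs, stands in free energy in 64, is turned round in none and is too close to call in 9; this pair is among those counted.

Should a further pair of this class come up, carry the gap over from electronic energy to free energy unchanged and allow 0.5 kcal/mol, which covers eight cases of ten; a single barrier is another matter: its median move, 3.3 kcal/mol, is at least twice the gap's, 0.2 kcal/mol; how true the harmonic treatment is lies outside these numbers.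

The gap of this pair moves by 0.0 kcal/mol, which lies within the 0.5 kcal/mol that covers eight cases of ten; and the order stands: the lower barrier is the propanoyl member's in electronic energy and in free energy.

How often such an estimate holds was counted on some computed cases of the class; for further cases it may hold less often.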